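`CC(C)[N+:1](=[CH2:8])[B-:2](F)(F)[CH2:5]/[CH:3]=[CH:4]/C>>CC(C)[N:1]([CH2:8][C@H:4](C)[CH:3]=[CH2:5])[B:2](F)F` is the isopropyl member and `C/[CH:4]=[CH:3]/[CH2:5][B-:2](F)(F)[N+:1](CC#N)=[CH2:8]>>C[C@H:4]([CH2:8][N:1](CC#N)[B:2](F)F)[CH:3]=[CH2:5]` is the cyanomethyl member. The two reactions shown share their class: either one, taken from left to right as drawn, is a transfer of the allyl group from boron to the imine carbon within the adduct of an allylborane with an imine, over a ring of six, giving an aminoborane.

In both the isopropyl member and the cyanomethyl member, the atoms whose bonds change are N1, B2, C3, C4, C5 and C8, and each of them changes in the same way. The left-hand side of each reaction is one molecule, the adduct. In it, N1 carries a formal positive charge and a double bond to the methylene carbon C8, and it is bonded to B2, which carries a formal negative charge. B2 also bears a four-carbon chain attached through C5, with a double bond between C3 and C4 and a methyl group on C4. The right-hand side of each reaction is one aminoborane with no formal charges. C4-C8 forms and C5-B2 breaks. C3-C5 rises to a double bond, C4-C3 drops to a single bond, and N1-C8 drops to a single bond. The one group that is changed stands on N1 on both sides, and N1 is itself an atom whose bonds change. In the isopropyl member, the central carbon of the isopropyl group is bonded to N1. In the cyanomethyl member, a methylene carbon is bonded to N1 and carries the cyano group, one carbon away from N1.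

The four reaction energies are electronic energies, computed for the gas phase; a reaction energy is, for both members, the difference between the reactant and the product, each at its lowest located minimum, left-hand side subtracted from right-hand side; reactants and products keep the structures optimised at B3LYP-D3(BJ)/def2-SVP, at whichever level their energy is computed; reaction energies are ranked with their signs, the more negative being the lower, and not ranked at 1.0 kcal/mol or less apart. The reaction energies at M06-2X/def2-TZVP are -22.4 kcal/mol (the isopropyl member) and -27.3 kcal/mol (the cyanomethyl member); the difference comes to 4.9 kcal/mol, and the lower value belongs to the cyanomethyl member. Taken at ωB97M-V/def2-TZVP, the reaction energy is -22.6 kcal/mol in the isopropyl member's case and -27.3 kcal/mol in the cyanomethyl member's: the cyanomethyl member is lower in reaction energy by 4.7 kcal/mol. Run the cyanomethyl member's reaction forwards and the isopropyl member's backwards, on paper: the energy of that exchange is the cyanomethyl member's reaction energy less the isopropyl member's. The isopropyl member's reaction energy shifts by -0.2 kcal/mol between M06-2X/def2-TZVP and ωB97M-V/def2-TZVP; the cyanomethyl member's shifts by 0.0 kcal/mol; the difference reads -4.9 kcal/mol at M06-2X/def2-TZVP and -4.7 kcal/mol at ωB97M-V/def2-TZVP and so changes by 0.2 kcal/mol. From 134 reactions of this class 182 pairs were formed and counted: signs aside, the median is 0.3 kcal/mol for a reaction energy's shift and 0.2 kcal/mol for a difference's change, and 0.3 kcal/mol bounds the change in eight pairs out of ten; for the 128 pairs that can be ranked at M06-2X/def2-TZVP, the ranking at ωB97M-V/def2-TZVP is the same in 113, reversed in none and too close to call in 15; the pairs counted for the class include this pair. For a pair of the class that was not counted, no correction is applied: the difference at M06-2X/def2-TZVP is taken over at ωB97M-V/def2-TZVP, and eight times out of ten that misses by 0.3 kcal/mol or less; in 113 of the 128 ranked pairs the lower member stays the same; one reaction energy alone shifts by 0.3 kcal/mol in the median, more than the 0.2 kcal/mol of a difference but short of double; the accuracy of either level is not what these counts test. Held against that rule, this pair's difference changes by 0.2 kcal/mol, within the rule's 0.3 kcal/mol; the cyanomethyl member stays the lower member, at M06-2X/def2-TZVP and at ωB97M-V/def2-TZVP.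

How often such an estimate holds was counted on some computed cases of the class; for further cases it may hold less often.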